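Look at the two reactants as drawn before anything else. The larger one is `[H]/N=[C:9]1/C[C:2]1(C)[NH:6]C`. You see a three-membered carbon ring. One ring carbon, C9, carries a double bond to an outside nitrogen. Its ring neighbour C2 bears a methyl group and the amino nitrogen N6. N6 in turn carries its own methyl group and the hydrogen H6. The third ring atom is a plain methylene group. The small reactant is `[NH:1]=[CH2:8]`, a carbon C8 doubly bonded to a nitrogen N1, with nothing but hydrogens on both.

What must change to reach the product `[H]/N=[C:9](/C/[C:2](C)=[N:6]/C)[CH2:8][NH2:1]`? Four bonds are made or lost. C8-C9 forms and N1-H6 forms. C9-C2 breaks, which opens the ring, and N6-H6 breaks. Beside these, C2-N6 rises to a double bond and C8-N1 drops to a single bond. Count the atoms involved: C8, N1, H6, N6, C2 and C9, so the reacting atoms form a ring of six at the saddle point.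

What would you guess from the drawings alone? A forecaster who saw only the structures reasoned that the ring bond is weakened and bent from the outset. It reasoned that opening the small ring would release much energy, so the saddle point should come early and the barrier should be easy for a thermal six-centre process. The forecaster thought that the lone pair on N6 would push toward C2 and help to loosen the ring bond. The forecaster judged that making the new bond at C9 would be the costly part. For the geometry it expected the ring bond to be stretched a good deal, while the bond from N6 to H6 should be lengthened only moderately. The forecaster concluded that the ring opening would be further along than the loss of the hydrogen.

Now the picture at the saddle point. How long are the four bonds there? The calculation gives 2.29 Å for C8-C9 and 1.79 Å for N1-H6 and 2.05 Å for C9-C2 and 1.04 Å for N6-H6 at the transition state. On the ring bond: the forecast of 2.02 Å for C9-C2 came out 0.03 Å too short, which counts as a hit. On the bond to hydrogen: the forecast of 1.21 Å for N6-H6 came out 0.17 Å too long.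

Lengths of different kinds of bond are awkward to set side by side, and bond orders help here. A word on definitions: bond orders are Wiberg bond orders in the IAO basis and charges are IAO charges, at B3LYP-D3(BJ)/def2-SVP on the data set's geometries. On the two breaking bonds the calculation says that C9-C2 has made 64% of its change in bond order at the transition state, and N6-H6 has made 18% of its change in bond order. On the comparison of these two: the blind forecast that C9-C2 would be further along than N6-H6 at the transition state holds: at the transition state, C9-C2 is further along than N6-H6. And the two forming bonds? There C8-C9 has made 31% of its change in bond order at the transition state, and N1-H6 has made 15% of its change in bond order. Set against the ring opening, at the transition state, C8-C9 is less advanced than C9-C2, and at the transition state, C9-C2 is further along than N1-H6. What of the two bonds that only change their order? The calculation finds a C2-N6 bond order of 1.42 at the transition state and a C8-N1 bond order of 1.66. Where does the saddle point stand as a whole? The calculation says that on average the four forming and breaking bonds stand at 32% of their change in bond order, and this is an early transition state.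

Only now do we ask about energies, and you need the convention: what follows is electronic energy at B3LYP-D3/TZVP in the gas phase wherever nothing else is named, with each barrier counted from the separate reactants, each as the data set optimised it on its own. The RGD1 data set gives the energies, at B3LYP-D3/TZVP; ours, on the set's geometries, are the bond orders and charges, at B3LYP-D3(BJ)/def2-SVP; the set assigned the saddle point to this reaction with a trained classifier, and it reports no path followed from it at a DFT level. How high is the climb? The calculation gives a 24.6 kcal/mol barrier in electronic energy at B3LYP-D3/TZVP in the gas phase (above the separate reactants, each as the data set optimised it on its own). On that height: the blind forecast of 21.0 kcal/mol for the barrier in electronic energy at B3LYP-D3/TZVP in the gas phase (above the separate reactants, each as the data set optimised it on its own) came out 3.6 kcal/mol too low. How do the two sides compare? The calculation gives a reaction energy of -50.6 kcal/mol in electronic energy at B3LYP-D3/TZVP in the gas phase (between the molecules of the two sides, each as the data set optimised it on its own). For the way back the calculation gives a reverse barrier in electronic energy at B3LYP-D3/TZVP in the gas phase (above the product as the data set optimised it on its own) that comes to 75.2 kcal/mol.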